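`CC[C:3]#[N+:2][O-:6].Fc1cc(F)cc([C:4]#[N:9])c1`

The bonds to be made are C3-N9 and O6-C4, in the reaction `CC[C:3]#[N+:2][O-:6].Fc1cc(F)cc([C:4]#[N:9])c1>>CC[c:3]1[n:2][o:6][c:4](-c2cc(F)cc(F)c2)[n:9]1`. As drawn, from left to right, this step is a 1,3-dipolar cycloaddition of a nitrile oxide to a cyano group. The nitrile oxide `CC[C:3]#[N+:2][O-:6]` contains the chain C3, N2, O6: C3 is triple-bonded to N2, N2 carries a formal positive charge, and O6, joined to N2 by a single bond, carries a formal negative charge. C3 bears an ethyl group. The other reactant, `[N:9]#[C:4]c1cc(F)cc(F)c1`, has a cyano group in which C4 is triple-bonded to N9. C4 is attached to a benzene ring that carries a fluorine atom at each of the two positions meta to C4. The carbon end of the nitrile oxide, C3, is joined to the nitrogen of the cyano group, N9, and the oxygen end, O6, is joined to the cyano carbon, C4. In the product `CC[c:3]1[n:2][o:6][c:4](-c2cc(F)cc(F)c2)[n:9]1`, these two new bonds close a neutral five-membered ring, a 1,2,4-oxadiazole, with no formal charge left on N2 or O6. C3 now bears the ethyl group and has N2 and N9 as ring neighbours, while C4 bears the difluorophenyl ring and has O6 and N9 as ring neighbours. The bonds C3-N2 and N9-C4, triple in the reactants, are ring bonds of the product, each drawn as a double bond in a Kekulé structure. Electronic energies in the gas phase, barriers from the separated molecules; both levels on geometries from B3LYP-D3(BJ)/def2-SVP. This step's barrier reads 14.6 kcal/mol at M06-2X/def2-TZVP and 11.5 kcal/mol at ωB97M-V/def2-TZVP, a move by -3.1 kcal/mol. That move has a median of -2.9 kcal/mol in its class (67 steps computed alike) and runs from -3.3 kcal/mol to -2.3 kcal/mol in eight of ten: this step lies inside that span. For a next step of this class computed alike, add the class's median to its barrier at M06-2X/def2-TZVP and allow 0.6 kcal/mol either way for the barrier at ωB97M-V/def2-TZVP: eight of ten or more of the steps counted came within the allowance. Left as they are, this step's two barriers are 3.1 kcal/mol apart; once the median is added the distance is 0.2 kcal/mol (the sum: 11.7 kcal/mol): within the allowance. This step does not belong to the 67 steps counted.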